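The bonds to be made and broken can be read from the labels of `C[N-:1][N+:3]#[C:4]C(F)(F)F.C[C:9]([N+](=O)[O-])=[CH2:8]>>C[N:1]1[N:3]=[C:4](C(F)(F)F)[C@:9](C)([N+](=O)[O-])[CH2:8]1`. C4-C9 and N1-C8 are the new bonds, and they form in the same step. No bond breaks outright: C4-N3, a triple bond as drawn, drops to a double bond, and C9-C8, the double bond of the alkene, drops to a single bond.

One partner, `C[N-:1][N+:3]#[C:4]C(F)(F)F`, is a nitrile imine: N1 carries a methyl group and a formal negative charge, N3 carries a formal positive charge, and C4, at the other end of the chain, carries the trifluoromethyl group. The other partner, `[CH2:8]=[C:9](C)[N+](=O)[O-]`, is an alkene with two unlike ends: C9 bears a methyl group and a nitro group, and C8 is a methylene end. Which end meets which? The labels answer that: C4 bonds to C9, the substituted carbon, and N1 bonds to C8, the methylene end.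

Three atoms of the chain, N1, N3 and C4, and two of the alkene, C8 and C9, close a five-membered ring in the product, `C[N:1]1[CH2:8][C@@:9](C)([N+](=O)[O-])[C:4](C(F)(F)F)=[N:3]1`. Counting neighbours other than hydrogen, C4 goes from two to three, C9 from three to four, C8 from one to two and N1 from two to three, while N3 stays at two. C9 is a stereocentre as drawn. The formal charges on N1 and N3 are gone in the product, and the nitro group keeps its own. At the saddle point the reacting atoms form a ring of five atoms. How high is that saddle point?

Energies are electronic, at B3LYP-D3(BJ)/def2-SVP; the barrier is counted from the complex of the two partners; each number in a solvent rests on single points at the gas-phase geometries and is set against the gas phase; 0.5 kcal/mol or less counts as about the same. For this step the calculation gives a barrier of 10.5 kcal/mol in the gas phase. The trifluoromethyl group stays on C4 and the nitro group stays on C9 through this step. With the conductor-like model, acetonitrile lowers the barrier by 2.0 kcal/mol; toluene lowers it by 1.0 kcal/mol. With SMD, acetonitrile lowers the barrier by 1.5 kcal/mol; toluene lowers it by 0.4 kcal/mol: the second counts as about the same as in the gas phase. For toluene SMD leaves the barrier 0.6 kcal/mol above the conductor-like model's, the larger of the two gaps between the models. Charges are IAO charges. The labelled atoms are N1, N3 and C4 of the chain and C8 and C9 of the alkene, the five ring atoms of the product as drawn; at them C4-C9 and N1-C8 form, C4-N3 drops to a double bond, C9-C8 drops to a single bond, and N1-N3 is drawn single on both sides. Signs aside, the labelled atoms bear 0.21 e less charge at the transition state than at the reactant end of the path. Take 100 steps computed alike whose labelled atoms bear over 0.10 e less charge, signs aside, at the transition state: acetonitrile in the conductor-like model lowers the barrier in 31 of them, leaves it about the same in 38 and raises it in 31; this step is among the 31 with the lower barrier; in SMD acetonitrile lowers this step's barrier.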